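The bonds at issue belong to this step: `[Pd:2]<-1(<-[C:6]2N(C=CN2C(C)C)C(C)C)([Br:3])(<-[CH:4](=[CH2:5]1)C#N)[c:1]1cc(ccc1Nc1c(C)c2c(c(c(C)s2)C)c(c1)C)OC>>[Pd:2]<-1([Br:3])(<-[C:6]2N(C(C)C)C=CN2C(C)C)[C@H:4](C#N)[CH2:5][c:1]12c(ccc(c2)OC)Nc1c(C)c2sc(c(C)c2c(c1)C)C`. As drawn, C1-C5 forms, Pd2-C5 breaks, C4-C5 drops to a single bond and Pd2-C1 loosens. The change drawn is an insertion of an alkene into a bond between palladium and an aryl carbon. The ligands of Pd2 at the start include a diisopropyl imidazolylidene carbene and bromide. At the start, C4 carries the nitrile and C5 is the unsubstituted end of the alkene. The ring holding C1 bears a methoxy group and, on the carbon beside C1, an amine nitrogen joined to a methylated benzothiophene. In the end structure, C4 bears palladium and the nitrile, and C5 links C4 to the aryl ring. The source of both geometries and energies is a neural network potential, OrbMol v2. On Pd2, C1 lies opposite Br3 at the start and C4 opposite C6 at the end; forms with the ligands rearranged were not computed. The alkene starts near the plane of the other ligands, so no turn from an upright form is in the barrier. At the end C1 still fills a site on Pd2, and the drawing gives this looser hold as an arrow.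

The forecaster saw the structures, the type of step, the method and a remark on the start, but no number. The forecaster judged the palladium-aryl bond fairly strong at the start, with only a weak partner across from it, yet saw little need for rotation before migration. The donating carbene, it reasoned, pushed electron density onto the metal, strengthened back-donation into the alkene and raised the barrier a little. It judged that the nitrile polarised the alkene, which steered the aryl group to the unsubstituted end, C5, and left palladium on the stabilised carbon C4. The electron-rich aryl ring seemed a good migrating partner, and the bulky amine beside C1 promised some relief as C1 swung away from the metal. It settled on a moderate barrier for a neutral palladium insertion and on a clearly exothermic step, since a sigma bond replaced a pi bond and a side-on contact with the ipso carbon filled the vacant site. It pictured the saddle point as a somewhat early ring-like arrangement, with the bond from palladium to the aryl carbon stretched only a little.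

How far has the new carbon-carbon bond advanced? C1-C5 is 2.77 Å before the step, 2.01 Å in the transition state and 1.52 Å after the step. The guess for C1-C5 at the transition state, 2.05 Å, came out 0.04 Å too long. What happens to the bond from the metal to the migrating carbon? Before the step Pd2-C1 is 2.05 Å, at the saddle point 2.11 Å. For Pd2-C1 in the transition structure the forecast stood at 2.09 Å, 0.02 Å too short. Which contact gives way as the insertion proceeds? Pd2-C5 moves from 2.31 Å through 2.32 Å at the saddle to 2.73 Å. What becomes of the alkene bond and the metal's hold on C4? Before the step C4-C5 is 1.36 Å, at the saddle point 1.43 Å, after the step 1.54 Å. Pd2-C4 is 2.12 Å in the transition structure and 2.07 Å after the step. What do the remaining ligands do? Pd2-C6 reads 2.05 Å in the transition state, against 2.00 Å before the step and 2.10 Å after the step. Pd2-Br3 moves from 2.53 Å before the step to 2.47 Å at the saddle point and to 2.43 Å after the step. The last geometric entry in the answer is an angle at the metal. The angle C1-Pd2-C4 goes from 109° before the step to 89° at the transition state.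

OrbMol v2 was fitted to ωB97M-V/def2-TZVPD, and a small network trained at that level on similar steps corrected its electronic energies. Energies complete the answer. Values are gas-phase electronic energy, measured from the starting minimum. The insertion faces a 9.9 kcal/mol barrier. The path began from a single initial conformer. The guess of 14.0 kcal/mol for the barrier turned out 4.1 kcal/mol too high. The end lies 18.0 kcal/mol below the start, leaving 27.9 kcal/mol for the reverse step. For end minus start the guess came to -16.0 kcal/mol, 2.0 kcal/mol too high.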